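`CC(=O)[CH:6]([C:5](C)=[O:1])[SiH3:7]>>CC(=O)/[CH:6]=[C:5](\C)[O:1][SiH3:7]`

`C[C:5](=[O:1])[C@@H:6](c1ccncc1)[SiH3:7]>>C/[C:5]([O:1][SiH3:7])=[CH:6]\c1ccncc1`

Read from left to right, both reactions drawn here are of one class: each is a 1,3-shift of a silyl group from carbon to oxygen. The single change between the two structures is the group on C6: an acetyl group in the acetyl member, a 4-pyridyl group in the 4-pyridyl member. The 4-pyridyl group is a six-membered ring with one nitrogen atom, attached through the carbon opposite that nitrogen. The rest of each reactant is the same: the carbonyl carbon C5 carries a methyl group, is double-bonded to O1 and is joined to C6, and C6 also bears one hydrogen and the silyl group, whose silicon is Si7. The acetyl member's reactant is thus a diketone, with C6 between its two carbonyl carbons. In both reactions Si7-O1 forms and Si7-C6 breaks, C6-C5 rises to a double bond and C5-O1 drops to a single bond. The changed group sits on an atom that loses a bond, C6. Each product is a silyl enol ether: O1 carries the silyl group, C5 keeps its methyl group, and C6 keeps its hydrogen and the changed group. The acetyl member's product retains the carbonyl group of the acetyl group on C6, and the 4-pyridyl member's product retains the ring.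

Which barrier is the lower is said only for gaps over 1.0 kcal/mol; the numbers compared are electronic energies in the gas phase; the energies at both levels rest on the geometries optimised at B3LYP-D3(BJ)/def2-SVP; the zero of both barriers is the reactant at its lowest located minimum. At B3LYP-D3(BJ)/def2-SVP, the acetyl member has a barrier of 23.0 kcal/mol and the 4-pyridyl member one of 26.4 kcal/mol; the gap is 3.4 kcal/mol, and the lower barrier is the acetyl member's. At ωB97M-V/def2-TZVP one finds a barrier of 20.5 kcal/mol for the acetyl member and of 23.7 kcal/mol for the 4-pyridyl member; the gap is 3.2 kcal/mol, and the lower barrier is the acetyl member's. The acetyl member's barrier moves by -2.5 kcal/mol from B3LYP-D3(BJ)/def2-SVP to ωB97M-V/def2-TZVP, the 4-pyridyl member's by -2.7 kcal/mol; the gap, the 4-pyridyl member's barrier less the acetyl member's, goes from +3.4 kcal/mol to +3.2 kcal/mol: a move of 0.2 kcal/mol. Across 196 counted pairs of 185 reactions in this class, by size, the median move is 3.4 kcal/mol for a barrier and 0.4 kcal/mol for a gap, and eight gaps of ten move by 0.8 kcal/mol or less; of the 127 pairs whose gap is called at B3LYP-D3(BJ)/def2-SVP, the order at ωB97M-V/def2-TZVP is the same in 117, the reverse in none and too close to call in 10; this pair is one of those counted. Turning to a further pair of the class, what the gap is at B3LYP-D3(BJ)/def2-SVP serves as the estimate at ωB97M-V/def2-TZVP, and eight of ten stay within 0.8 kcal/mol of that; a barrier by itself moves by 3.4 kcal/mol in the median, at least twice as far as a gap (0.4 kcal/mol); these numbers leave aside how near either level comes to the truth. Here the gap moves by 0.2 kcal/mol, which is within the allowance of 0.8 kcal/mol; and the order stands: the lower barrier is the acetyl member's at B3LYP-D3(BJ)/def2-SVP and at ωB97M-V/def2-TZVP.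

How often such an estimate holds was counted on some computed cases of the class; for further cases it may hold less often.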